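The bonds to be made and broken can be read from the labelled atoms of the step as drawn: `CC(=O)[N-:3][N+:6](C)=[CH2:7].C/[CH:4]=[CH:9]/C#N>>CC(=O)[N:3]1[N:6](C)[CH2:7][C@@H:4](C)[C@@H:9]1C#N`. As drawn, from left to right, this step is a 1,3-dipolar cycloaddition of an azomethine imine to an alkene. C7-C4 and N3-C9 are the new bonds of the product side. C7-N6 and C4-C9 are drawn double on the reactant side, and each drops to a single bond; the drawing shows no bond lost outright. The dipole `[CH2:7]=[N+:6](C)[N-:3]C(C)=O` offers a chain of three atoms, N3, N6 and C7. Its middle atom N6 carries the formal positive charge and a methyl group, N3 carries the formal negative charge and an acetyl group, and C7 is a methylene end. The alkene `C/[CH:4]=[CH:9]/C#N` is drawn trans: C4 carries a methyl group and C9 a cyano group. C7 of the dipole bonds to the methyl-bearing C4, and N3 bonds to the cyano-bearing C9. The product `CC(=O)[N:3]1[C@@H:9](C#N)[C@H:4](C)[CH2:7][N:6]1C` is a single molecule free of formal charges, built on a saturated five-membered ring with two adjacent nitrogen atoms. On this side N3 is the nitrogen of an amide and N6 that of a neutral amine. C4 and C9 are stereocentres in the product, each drawn with a defined configuration. Each reaction energy is the difference between the separate, relaxed molecules of the two sides: what the product side has, less what the reactant side has; everything here is at B3LYP-D3(BJ)/def2-SVP in the gas phase, the geometries and harmonic frequencies too; in this class two molecules become one; each species counts as an ideal gas at 1 atm, 298.15 K. The electronic reaction energy of this step, -37.4 kcal/mol, becomes -19.3 kcal/mol in free energy: the correction amounts to +18.1 kcal/mol. Two molecules end as one, so free motion has turned into vibration: the entropy term alone comes to +14.8 kcal/mol; beside the entropy term stands +3.3 kcal/mol of zero-point energy and thermal enthalpy. Class aside, over 22,021 computed steps in which two molecules become one, none larger than 28 non-hydrogen atoms, the corrections centre on a median of +18.1 kcal/mol, with four in five between +16.1 kcal/mol and +19.7 kcal/mol; a step of an unknown class can go by this: add 18.1 kcal/mol to its electronic reaction energy, give or take 2.0 kcal/mol. The margin is too narrow for some kinds of joining, though, whose correction is only about 15 kcal/mol. +18.7 kcal/mol is the median correction of 238 counted steps of this one class; four in five of them lie from +17.7 kcal/mol to +19.7 kcal/mol; the step told here stands inside that range. With the class known, add 18.7 kcal/mol to a further step's electronic reaction energy to get the one in free energy, with a margin of 1.0 kcal/mol (how far that range reaches from its median); the margins told here describe the correction's spread, not the reaction energy's accuracy. For this step the coarser estimate, -19.3 kcal/mol, meets the computed value to the tenth. Worked with the class's median, -37.4 kcal/mol plus 18.7 kcal/mol comes to -18.7 kcal/mol, 0.6 kcal/mol from the computed -19.3 kcal/mol, inside the class's margin of 1.0 kcal/mol; the nearer estimate is the coarser one.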